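Notes on this step, starting from the drawing: `COCC[CH2:2][C:8](C)(C)[S@:3](C)=[O:6]>>COCC[CH:2]=[C:8](C)C.C[S:3][OH:6]`. C8 carries two methyl groups and the sulfur S3, and S3 bears its own methyl group and the oxygen O6. Next door, C2 is a methylene that holds H2, and its chain runs on to a methoxy group. As drawn, H2-O6 forms, H2-C2 and C8-S3 break, C2-C8 rises to a double bond, and S3-O6 drops to a single bond.

As drawn, from left to right, this step is a sulfoxide syn elimination.

Before any numbers, the reasoning from the structures alone. The forecaster reasoned that the cost would lie in bending O6 toward H2 and in partly breaking two sigma bonds at once. It expected the tertiary carbon C8 and the trisubstituted alkene to bring the barrier below that of a primary or secondary sulfoxide. The forecaster judged that the reaction would cost energy in electronic terms, with a carbon-hydrogen and a carbon-sulfur bond traded for a pi bond and an oxygen-hydrogen bond.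

How high is the step? Convention for everything that follows: the setting, unless another is named: electronic energy, ωB97M-V/def2-TZVP//B3LYP-D3(BJ)/def2-SVP, the gas phase, with a barrier measured from the reactant at its lowest located minimum. The saddle point stands at a 35.8 kcal/mol barrier at ωB97M-V/def2-TZVP//B3LYP-D3(BJ)/def2-SVP in the gas phase, in electronic energy, above the reactant at its lowest located minimum. The blind forecast of 29.0 kcal/mol for the barrier in electronic energy above the reactant at its lowest located minimum at ωB97M-V/def2-TZVP//B3LYP-D3(BJ)/def2-SVP in the gas phase lies 6.8 kcal/mol under the calculated value.

Now the same saddle point through the kinds of energy. Vibrational zero-point terms leave a 31.4 kcal/mol barrier at ωB97M-V/def2-TZVP//B3LYP-D3(BJ)/def2-SVP in the gas phase, in electronic energy with zero-point energy, above the reactant at its lowest located minimum. Next in line comes a 31.6 kcal/mol barrier at ωB97M-V/def2-TZVP//B3LYP-D3(BJ)/def2-SVP in the gas phase, in enthalpy, above the reactant at its lowest located minimum. The free energy of activation is the gap in free energy between the saddle point and the reactant, with thermal and entropy terms included for a chosen temperature and standard state. The harmonic treatment brings a 30.3 kcal/mol barrier at ωB97M-V/def2-TZVP//B3LYP-D3(BJ)/def2-SVP in the gas phase, in free energy (harmonic, 1 atm), above the reactant at its lowest located minimum. Handling the low modes after Grimme brings a 30.7 kcal/mol barrier at ωB97M-V/def2-TZVP//B3LYP-D3(BJ)/def2-SVP in the gas phase, in free energy (low modes after Grimme, 1 atm), above the reactant at its lowest located minimum. Switching the standard state brings a 30.3 kcal/mol barrier at ωB97M-V/def2-TZVP//B3LYP-D3(BJ)/def2-SVP in the gas phase, in free energy (harmonic, 1 M), above the reactant at its lowest located minimum and a 30.7 kcal/mol barrier at ωB97M-V/def2-TZVP//B3LYP-D3(BJ)/def2-SVP in the gas phase, in free energy (low modes after Grimme, 1 M), above the reactant at its lowest located minimum.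

Then the starting point of the count: the path's own end serves as a zero too, with a 35.8 kcal/mol barrier at ωB97M-V/def2-TZVP//B3LYP-D3(BJ)/def2-SVP in the gas phase, in electronic energy, above the minimum at the reactant end of the path.

Last, where the step leads. The path ends with a reaction energy of 7.4 kcal/mol at ωB97M-V/def2-TZVP//B3LYP-D3(BJ)/def2-SVP in the gas phase, in electronic energy, between the minima at the two ends of the path. The calculation also shows a reaction energy of -1.5 kcal/mol at B3LYP-D3(BJ)/def2-SVP in the gas phase, in electronic energy, between the minima at the two ends of the path. Separation yields a reaction energy of 18.6 kcal/mol at ωB97M-V/def2-TZVP//B3LYP-D3(BJ)/def2-SVP in the gas phase, in electronic energy, between the separate, relaxed molecules of the two sides. The blind forecast of 7.0 kcal/mol for the reaction energy in electronic energy between the separate, relaxed molecules of the two sides at ωB97M-V/def2-TZVP//B3LYP-D3(BJ)/def2-SVP in the gas phase lies 11.6 kcal/mol under the calculated value.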